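How high is the barrier when the substrate meets the fluorobenzyl azide, and how long are the forming bonds at the transition state?

The reaction as drawn is `O1C([C:8]#[CH:1])=Nc2c(cccc2)C1(C)C.[N:6](=[N+:7]=[N-:9])Cc1ccc(cc1)F>>c1c2C(OC(=Nc2ccc1)[c:8]1[cH:1][n:6](Cc2ccc(cc2)F)[n:7][n:9]1)(C)C`. The substrate has a six-membered ring fused to a benzene ring, and that ring holds an oxygen, a nitrogen and a carbon with two methyl groups. C1 is the terminal carbon of the alkyne and bears a hydrogen. C8 is the inner alkyne carbon, bonded to the ring carbon that stands between the oxygen and the nitrogen. In the azide, N6 carries the methylene of the fluorobenzyl group, N7 is the central nitrogen with the formal positive charge, and N9 is the terminal nitrogen with the formal negative charge. In the product, C1-N6 and C8-N9 are bonds of a triazole ring, C1 keeps its hydrogen, and the formal charges are gone. The drawing shows a cycloaddition of an azide to a terminal alkyne that gives the 1,4-triazole.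

The forecaster was given the drawings, the bonds that change, the method and what was asked, and no number. The forecaster reasoned that the ring carbon on C8 would withdraw electrons and polarize the triple bond. It reasoned that this should lower the alkyne's acceptor orbital and make C1 the electrophilic end. It expected the azide's highest occupied orbital to be concentrated on N6. The forecaster concluded that C1-N6 should be shorter than C8-N9 at the transition state. It expected the difference to stay moderate, and it reasoned that the larger group on C8 should keep N9 further off. The forecaster reasoned that the barrier should mostly be the cost of bending the azide and the alkyne. It expected the substituent and the attractive contact between the two partners to bring the barrier below that of a simple alkyl azide on an unactivated alkyne.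

Energies and structures stem from OrbMol v2 (a neural network potential). The potential mimics ωB97M-V/def2-TZVPD. A small network trained on like steps at the potential's target DFT level corrected both geometries and energies. For what comes next, barriers are counted from the separate molecules, in gas-phase electronic energy. The computation returns an activation barrier of 16.1 kcal/mol. The blind forecast of 15.0 kcal/mol for the barrier came out 1.1 kcal/mol too low. The step as a whole comes with a -78.5 kcal/mol reaction energy between the separate, relaxed molecules of both sides. The barrier comes from a single initial conformer.

Now the structure at the transition state. Charges and Wiberg bond orders stem from GFN2-xTB. Among the bonds of the reactants, the transition state has C1-C8 with a bond order of 2.54 in the transition state, N6-N7 with a bond order of 1.45 and N7-N9 with a bond order of 2.13. Between the two partners, it has C1-N6 with a bond order of 0.29 and C8-N9 with a bond order of 0.22.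

For comparison with the lengths, the product has a C1-N6 distance of 1.34 Å at the product end and a C8-N9 distance of 1.36 Å at the path's product end. The saddle point has C1-N6 at 2.05 Å at the saddle point; the guess of 2.08 Å for C1-N6 was 0.03 Å too long. Its partner shows C8-N9 at 2.26 Å in the transition structure, and the guess of 2.29 Å for C8-N9 ended up 0.03 Å too long.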